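The bonds that have to be made and broken are read from the reaction as drawn, `CC(C)(C)[N:7]([CH:3]=[O:5])[Si:9](C)(C)C>>CC(C)(C)/[N:7]=[CH:3]/[O:5][Si:9](C)(C)C`: Si9-O5 is new on the product side, and Si9-N7 is gone from it. As drawn, from left to right, this step is a 1,3-shift of a silyl group from nitrogen to oxygen. The reactant, `CC(C)(C)[N:7]([CH:3]=[O:5])[Si:9](C)(C)C`, is a formamide in which the nitrogen N7 has three partners: the formyl carbon C3, a tert-butyl group and the silicon Si9. Si9 carries three methyl groups, and C3 carries one hydrogen. In this molecule the atoms Si9, N7, C3 and O5 run in a chain with Si9 and O5 at its two ends, and O5 is a carbonyl oxygen with C3 as its one partner. The product, `CC(C)(C)/[N:7]=[CH:3]/[O:5][Si:9](C)(C)C`, is a silyl imidate in which N7 has two partners, the tert-butyl group and C3, and O5 bridges C3 and Si9. The chain now runs N7, C3, O5, Si9, with N7 and Si9 at its ends. N7-C3 rises to a double bond, and C3-O5 drops to a single bond. Across N7-C3 the product is drawn with the tert-butyl group and O5 trans to each other. A reaction energy is the difference between the reactant and the product, each at its lowest located minimum; the energies are electronic, in the gas phase; both levels are run on one set of geometries, from B3LYP-D3(BJ)/def2-SVP. The reaction energy of this step is -2.2 kcal/mol at B3LYP-D3(BJ)/def2-SVP, -4.5 kcal/mol at ωB97M-V/def2-TZVP: the reaction energy shifts by -2.3 kcal/mol. Over 198 counted steps of this class, the shift has a median of -1.7 kcal/mol, eight of ten from -2.9 kcal/mol to -1.3 kcal/mol; among those counted, this step lies inside that span. As to a further step of the class, the estimate of the reaction energy at ωB97M-V/def2-TZVP is the value at B3LYP-D3(BJ)/def2-SVP less 1.7 kcal/mol, usually to within 1.2 kcal/mol, as far as that span reaches from the median; the margin tells how well the one level can stand in for the other in this class, not how accurate either is. This step by the rule: -2.2 kcal/mol less 1.7 kcal/mol comes to -3.9 kcal/mol; at ωB97M-V/def2-TZVP the calculation gives -4.5 kcal/mol; the two values lie 0.6 kcal/mol apart, inside the margin.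

How often such an estimate holds was counted on some computed cases of the class; for further cases it may hold less often.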